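`Fc1cccc([N:2]=[N+:9]=[N-:7])c1.CS(=O)(=O)[C:4](C)=[CH2:1]`

Question: how high is the barrier of this step at each level of theory applied to its saddle point, and how far does each value lie from the value at the level of the geometry?

On the azide, N2 carries a fluorophenyl ring with the fluorine meta to the azide, N9 stands in the middle of the chain, and N7 is its terminal atom. On the alkene, C4 carries a methyl group and a methylsulfonyl group, and C1 is a methylene end. As drawn, the reaction is `Fc1cccc([N:2]=[N+:9]=[N-:7])c1.CS(=O)(=O)[C:4](C)=[CH2:1]>>CS(=O)(=O)[C@:4]1(C)[N:2](c2cccc(F)c2)[N:9]=[N:7][CH2:1]1`. As drawn, from left to right, this step is a 1,3-dipolar cycloaddition of an azide to an alkene. N2-C4 and N7-C1 are the two new bonds. C4-C1 drops to a single bond, and N2-N9 drops to a single bond. The product holds a five-membered ring of N2, N9, N7, C1 and C4.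

The saddle point, where the reacting atoms form a ring of five atoms, and the minima on both sides were optimised at B3LYP-D3(BJ)/def2-SVP in the gas phase. Every other level is a single point on those structures. What barrier does each level give? What reaction energy does each level give? How far does each barrier lie from the reference?

Unless something else is named, an energy here is an electronic energy at B3LYP-D3(BJ)/def2-SVP in the gas phase and a barrier is counted from the separated molecules. The calculation gives a 10.1 kcal/mol barrier in electronic energy above the separated molecules at B3LYP-D3(BJ)/def2-SVP in the gas phase. The first single point brings a 21.4 kcal/mol barrier in electronic energy above the separated molecules at B3LYP/def2-SVP//B3LYP-D3(BJ)/def2-SVP in the gas phase. Another basis set, with the dispersion term in place, yields a 10.3 kcal/mol barrier in electronic energy above the separated molecules at B3LYP-D3(BJ)/6-31G(d)//B3LYP-D3(BJ)/def2-SVP in the gas phase. The next single point comes to a 15.9 kcal/mol barrier in electronic energy above the separated molecules at PBE0-D3(BJ)/def2-TZVP//B3LYP-D3(BJ)/def2-SVP in the gas phase. After it stands a 15.6 kcal/mol barrier in electronic energy above the separated molecules at ωB97X-D/def2-SVP//B3LYP-D3(BJ)/def2-SVP in the gas phase. The series closes with a 16.6 kcal/mol barrier in electronic energy above the separated molecules at M06-2X/6-311+G(d,p)//B3LYP-D3(BJ)/def2-SVP in the gas phase.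

Now the reaction energies. For the step as optimised, the computed value is a reaction energy of -32.3 kcal/mol in electronic energy between the separate, relaxed molecules of the two sides at B3LYP-D3(BJ)/def2-SVP in the gas phase. The single points in the same order begin with a reaction energy of -20.8 kcal/mol in electronic energy between the separate, relaxed molecules of the two sides at B3LYP/def2-SVP//B3LYP-D3(BJ)/def2-SVP in the gas phase. Next comes a reaction energy of -31.9 kcal/mol in electronic energy between the separate, relaxed molecules of the two sides at B3LYP-D3(BJ)/6-31G(d)//B3LYP-D3(BJ)/def2-SVP in the gas phase. The calculation then yields a reaction energy of -29.8 kcal/mol in electronic energy between the separate, relaxed molecules of the two sides at PBE0-D3(BJ)/def2-TZVP//B3LYP-D3(BJ)/def2-SVP in the gas phase. After that stands a reaction energy of -37.5 kcal/mol in electronic energy between the separate, relaxed molecules of the two sides at ωB97X-D/def2-SVP//B3LYP-D3(BJ)/def2-SVP in the gas phase. The series closes with a reaction energy of -32.9 kcal/mol in electronic energy between the separate, relaxed molecules of the two sides at M06-2X/6-311+G(d,p)//B3LYP-D3(BJ)/def2-SVP in the gas phase.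

Now the shifts of the barrier, in the same order. Taking the dispersion term on its own, at B3LYP-D3(BJ)/def2-SVP, in electronic energy, the D3(BJ) dispersion term lowers the barrier, counted from the separated molecules, by 11.3 kcal/mol. For the basis set, with B3LYP-D3(BJ)/def2-SVP as the reference, B3LYP-D3(BJ)/6-31G(d)//B3LYP-D3(BJ)/def2-SVP moves the barrier, counted from the separated molecules, by no more than 0.2 kcal/mol, in electronic energy in the gas phase: the two values count as about the same. Among the remaining levels, with B3LYP-D3(BJ)/def2-SVP as the reference, PBE0-D3(BJ)/def2-TZVP//B3LYP-D3(BJ)/def2-SVP gives a barrier, counted from the separated molecules, that is 5.8 kcal/mol higher, in electronic energy in the gas phase. Next, with B3LYP-D3(BJ)/def2-SVP as the reference, ωB97X-D/def2-SVP//B3LYP-D3(BJ)/def2-SVP gives a barrier, counted from the separated molecules, that is 5.5 kcal/mol higher, in electronic energy in the gas phase. Finally, with B3LYP-D3(BJ)/def2-SVP as the reference, M06-2X/6-311+G(d,p)//B3LYP-D3(BJ)/def2-SVP gives a barrier, counted from the separated molecules, that is 6.5 kcal/mol higher, in electronic energy in the gas phase.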